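The question is how high the barrier of the step `COC(=O)[C:6](C(C)=O)=[N+:1]=[N-:2].C[C:9]#[C:4]c1ccco1>>COC(=O)[C@@:6]1(C(C)=O)[N:1]=[N:2][C:9](C)=[C:4]1c1ccco1` stands and where its transition state lies on the path.

The forecaster reasoned that the two carbonyl groups on C6 would make the diazo unit electron-poor and, probably mistakenly, its carbon end electrophilic, since the electrophilic end of such a compound is usually the terminal nitrogen. It mistook the terminal nitrogen N2 for the softer and more nucleophilic end; in a diazo compound the more nucleophilic end is the carbon. The forecaster thought the furyl ring on C4 would act as a donor and raise the filled orbital of the alkyne. That should make the triple bond a good partner for an electron-poor dipole. The forecaster reasoned that conjugation of C4 with the furan ring would make C6-C4 the strongest early contact. The forecaster expected C6-C4 to be the shorter of the two forming bonds at the transition state, and it guessed a figure for each length. The forecaster also expected the transition state to sit at a central point of the path. For the energy, the forecaster argued that an internal, substituted alkyne and a diazo carbon with two acceptor groups should make a demanding pair. It expected a further free-energy penalty for bringing two molecules together. The forecaster then guessed a figure for the free-energy barrier from these two costs.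

As drawn, from left to right, this step is a 1,3-dipolar cycloaddition of a diazo compound to an alkyne.

Partner A is `COC(=O)[C:6](=[N+:1]=[N-:2])C(C)=O`, which bears N1, N2 and C6, and partner B is `C[C:9]#[C:4]c1ccco1`, which bears C4 and C9. In the drawn product, C6 bears the ester and the acetyl group, C9 bears the methyl group and C4 bears the furan ring. A ring of five atoms closes through C6, N1, N2, C9 and C4. Two bonds must form, C6-C4 and N2-C9. As drawn, C6-N1 drops to a single bond and C4-C9 drops to a double bond.

The first thing to settle is the geometry of the saddle point, which the calculation locates with a single imaginary frequency of 410i cm-1. For the forming carbon-carbon bond, the optimised structure has C6-C4 at 2.38 Å at the transition state. The forecast of 2.22 Å for C6-C4 is 0.16 Å shorter than the calculated value. The forming nitrogen-carbon bond appears in the same structure with N2-C9 at 2.04 Å. On this second distance, the forecast of 2.50 Å for N2-C9 is 0.46 Å longer than the calculated value. The guess that C6-C4 would be the shorter of the two forming bonds does not hold. Both contacts take part in the motion across the saddle point: C6-C4 makes up 43% of the stretching of the two forming bonds in the imaginary mode, and N2-C9 makes up 57% of the stretching of the two forming bonds in the imaginary mode. Once the ring has closed, the path ends with C6-C4 at 1.50 Å at the product end of the path and N2-C9 at 1.41 Å.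

Distances alone leave open how far the bonding has gone, and so the bond orders come in here. For these, the charges are IAO charges and the bond orders are of Wiberg's kind, in the IAO basis, at B3LYP-D3(BJ)/def2-SVP. The new contacts show a C6-C4 bond order of 0.23 at the transition state and an N2-C9 bond order of 0.39. Beside them stand a C6-N1 bond order of 1.18, a C4-C9 bond order of 2.32 and an N1-N2 bond order of 2.26. C6-C4 has covered 23% of the way to its product bond order, and N2-C9 has covered 35% of the way to its product bond order. The guess that C6-C4 would be the strongest early contact does not hold. The two forming bonds have made 29% of their change in bond order on average. The blind forecast that the transition state would be central does not hold: the transition state is early. Between the two molecules, partner A has taken up 0.05 e of charge at the transition state, and partner B has given up 0.05 e of charge at the transition state.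

The energy is the remaining part of the answer. The setting, unless another is named: free energy (low modes after Grimme, 1 M), ωB97M-V/def2-TZVP//B3LYP-D3(BJ)/def2-SVP, the gas phase, with a barrier measured from the separated molecules. The cost of reaching the saddle point can be split between the two molecules. The electronic distortion energy of partner A at B3LYP-D3(BJ)/def2-SVP in the gas phase, 30.1 kcal/mol, is larger than that of partner B, 13.6 kcal/mol. The 30.1 kcal/mol of electronic energy to distort partner A, the 13.6 kcal/mol of electronic energy to distort partner B and the electronic interaction energy of -23.4 kcal/mol between them add up to the barrier of 20.3 kcal/mol in electronic energy above the separated molecules at B3LYP-D3(BJ)/def2-SVP in the gas phase. For the step as a whole, the calculation yields a -25.4 kcal/mol reaction energy at ωB97M-V/def2-TZVP//B3LYP-D3(BJ)/def2-SVP in the gas phase, in free energy (low modes after Grimme, 1 M), between the separate, relaxed molecules of the two sides. The question asked for the barrier, and the calculation gives a barrier of 40.2 kcal/mol at ωB97M-V/def2-TZVP//B3LYP-D3(BJ)/def2-SVP in the gas phase, in free energy (low modes after Grimme, 1 M), above the separated molecules. The blind forecast of 26.0 kcal/mol for the barrier in free energy (low modes after Grimme, 1 M) above the separated molecules at ωB97M-V/def2-TZVP//B3LYP-D3(BJ)/def2-SVP in the gas phase lies 14.2 kcal/mol under the calculated value.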